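`C[C:9]1=[CH:5][C:3](=O)[C@:7]1(C)c1ccncc1`

The C3-C7 bond breaks, C3-C5 rises to a double bond, C9-C7 rises to a double bond, and C5-C9 drops to a single bond. All four changes belong to the same step, written with its labels as `C[C:9]1=[CH:5][C:3](=O)[C@:7]1(C)c1ccncc1>>C/[C:9]([CH:5]=[C:3]=O)=[C:7](/C)c1ccncc1`. The reactant `C[C:9]1=[CH:5][C:3](=O)[C@:7]1(C)c1ccncc1` is a ketone built on a four-membered carbon ring, and that ring holds one double bond. Going round the ring, C3 is the carbonyl carbon, C5 is a ring carbon bearing one hydrogen, joined to C3 by a single bond and to C9 by the ring double bond, C9 carries a methyl group, and C7 closes the ring back to C3. C7 is the saturated ring atom. It carries a methyl group and a pyridine ring, which is bound through the carbon opposite its ring nitrogen. With four different groups on it, C7 is a stereocentre, drawn with one defined configuration. The product `C/[C:9]([CH:5]=[C:3]=O)=[C:7](/C)c1ccncc1` is an open chain. C3 keeps its oxygen and ends as a carbon with two double bonds, one to that oxygen and one to C5. C5 keeps its hydrogen and links this cumulated unit to C9 through a single bond. C9 keeps its methyl group, and C7 keeps both its methyl group and the pyridine ring. These two carbons are now joined by a double bond with four substituents. As drawn, C5 and the C7 methyl group stand on one side of the C9-C7 double bond, and the C9 methyl group and the pyridine ring stand on the other. The stereocentre at C7 has become one end of this double bond, whose drawn geometry is now the stereochemical feature of the molecule.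

This reaction's class has a card, which rests on 59 reactions of our own computing; each is, as drawn, an electrocyclic ring opening of a cyclobutenone to a vinylketene, and has a path that joins its two ends; all of them are computed here along the path that forms the new stereogenic double bond in the (E) form, and have an aryl or hetaryl group as their varied group. Energies are electronic energies at ωB97M-V/def2-TZVP//B3LYP-D3(BJ)/def2-SVP in the gas phase; a barrier counts from the minimum at the reactant end of the path. The card's median barrier is 29.2 kcal/mol, and eight of ten of its barriers lie between 24.1 kcal/mol and 37.2 kcal/mol. Tried on its own members, each left out in turn, the median of the others misses the calculated barrier by 4.5 kcal/mol on the mean; 20% of these estimates lie within two kcal/mol. Left out in its turn, this reaction is given 29.1 kcal/mol. Calculated, the barrier is 29.4 kcal/mol. Among the card's barriers this one lies inside the span that holds eight of ten. The estimate is 0.3 kcal/mol too low; this miss is smaller than the card's mean error, 4.5 kcal/mol. At the saddle point, C3-C7: between 2.11 Å and 2.17 Å in eight of ten of the card's reactions, 2.13 Å by the card's estimate, 2.17 Å in the calculation. Judged by how far the bond changes have come, the transition state is late.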